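`[Rh+2:4]<-1<-2<-3<-4(<-[n:2]5c(-c6c(C)n[nH][cH:6]6)ccc6c5n(cc(C(=O)O)c6=O)CC)(<-[c]5([c-]4([c]3(C)[c]2(C)[c]15C)C)C)[O:1]C(C(C)(C)C)=[O:5]`

A: The organic partner is a fused pair of rings carrying an ethyl group, a ketone and a carboxylic acid, with a pyrazole ring on the carbon beside N2, and it sits on Rh4 through N2.

B: The step reads: `[Rh+2:4]<-1<-2<-3<-4(<-[n:2]5c(-c6c(C)n[nH][cH:6]6)ccc6c5n(cc(C(=O)O)c6=O)CC)(<-[c]5([c-]4([c]3(C)[c]2(C)[c]15C)C)C)[O:1]C(C(C)(C)C)=[O:5]>>[Rh+2:4]<-1<-2<-3<-4<-5(<-[O:1]=C([OH:5])C(C)(C)C)(<-[c]6([c]2([c]3([c-]4(C)[c]65C)C)C)C)[c:6]2[nH]nc(C)c2-c2ccc3c(=O)c(cn(CC)c3[n:2]21)C(=O)O`. What happens here is a metalation of an aromatic carbon by rhodium, with the proton passed to a bound carboxylate.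

A: In the drawing Rh4-C6 and H6-O5 form while C6-H6 breaks. The ligands on Rh4 at the start include pentamethylcyclopentadienyl and pivalate. At the start C6 is within reach of Rh4, a contact that is not drawn. The pivalate holds Rh4 through O1, and O5 stays open. C6 is the pyrazole carbon that carries H6. In the end form pivalic acid stays on Rh4 through O1.

B: The source of both geometries and energies is OrbMol v2, a neural network potential. The complex carries one positive charge in all, and no counterion was included. The barrier is counted from the form with one free carboxylate arm, not from the chelate.

A: The forecaster saw a note on the starting form, the drawing and the kind of step, and no number.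

B: The forecaster judged the start well set up, with the price of bringing the ring carbon in and of opening the carboxylate already paid. It took the pivalate for a fairly strong base and held that the cationic metal made H6 more acidic, on an electron-rich pyrazole carbon. It pictured a concerted transfer of H6 to O5 as C6 settled onto the metal, and it settled on a modest barrier. It placed the saddle point fairly central, with the metal-carbon bond almost formed. It thought the strong metal-aryl bond favoured a mildly exothermic step, though the lost anionic donor offset much of the gain.

A: What did the calculation give for the energies?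

B: OrbMol v2 approximates ωB97M-V/def2-TZVPD, and a small network taught at that level on like steps corrected the electronic energies. Zero-point energy is left out of the electronic energies, and a hydrogen moves in this step. Counting starts at the first minimum, in gas-phase electronic energy. The step costs an 8.8 kcal/mol barrier. The path began from one starting conformer.

A: For the barrier the guess was 10.5 kcal/mol, 1.7 kcal/mol too high. Counted from the start, the final form is 8.2 kcal/mol lower. For the end minus the start the guess was -4.5 kcal/mol, 3.7 kcal/mol too high. The end form then faces 17.0 kcal/mol for the reverse step.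

B: Which distances carry the step?

A: Rh4-C6 passes from 2.64 Å in the first minimum to 2.24 Å in the transition structure and to 2.00 Å in the second minimum. On Rh4-C6 at the transition state the forecaster offered 2.17 Å, which is 0.07 Å too short. C6-H6 moves from 1.08 Å in the first minimum to 1.32 Å at the transition state. The guess for C6-H6 at the saddle point, 1.35 Å, came out 0.03 Å too long. At the transition state H6-O5 is 1.29 Å, in the second minimum 0.98 Å. The angle C6-H6-O5 measures 172° at the saddle point.

B: And the ligands that stay on Rh4?

A: Rh4-O1 moves from 2.07 Å in the first minimum to 2.12 Å at the saddle and to 2.19 Å in the second minimum. Rh4-N2 passes from 2.18 Å in the first minimum to 2.23 Å at the saddle point and to 2.24 Å in the second minimum. At the transition state the angle N2-Rh4-C6 is 77°, in the second minimum 78°. The angle O1-Rh4-C6 measures 94° at the transition state.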